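The forecaster thought at once of a methyl group hopping from one nitrogen to its neighbour. Let us put the two structures side by side on the board and see what it was looking at. The reactant is `C[N-:4][N+:2](=[C:7](C)C)[CH3:9]` and the product is `C[N:4]([N:2]=[C:7](C)C)[CH3:9]`. In the reactant N2 carries a formal positive charge, is drawn with a double bond to C7 and bears the methyl carbon C9. Next to it sits N4 with a formal negative charge and a methyl group of its own. In the product both formal charges are gone, and C9 is attached to N4. So C9-N4 forms and C9-N2 breaks, and the two nitrogens remain bonded to each other throughout.

The forecaster reasoned that cancelling the two formal charges should make the step strongly downhill. It reasoned that the migrating carbon would have to bridge two directly bonded atoms with one orbital serving two partial bonds, and that this should push the barrier above that of an ordinary polar addition. It expected the driving force, the high energy of the starting material and the nearby lone pair on N4 to keep the barrier moderate all the same. The forecaster thought the two methyl groups on C7 would make N2 somewhat reluctant to give up its alkyl group, and that this should add a small amount to the cost. Since it judged the step strongly downhill, the forecaster expected an early transition state. In the forecaster's view the old bond would be stretched only somewhat there, and it pictured the new bond as still the longer of the two partial bonds.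

Now we go to the computed geometry, beginning with the new bond. At the saddle point we find C9-N4 at 1.98 Å at the transition state, and the path ends with C9-N4 at 1.46 Å at the product end of the path. On this distance, the blind forecast of 2.10 Å for C9-N4 at the transition state was 0.12 Å too long, which counts as a hit. The old bond comes next on our board. The path starts with C9-N2 at 1.47 Å at the reactant end of the path, and the saddle point has C9-N2 at 1.79 Å at the transition state. The forecast of 1.90 Å for C9-N2 was 0.11 Å too long, which counts as a hit. Set against each other, C9-N4 at the transition state, 1.98 Å, is longer than C9-N2, 1.79 Å. The optimised saddle point carries a single imaginary frequency of 818i cm-1. If we ask what moves in that mode, of the stretching of the two forming and breaking bonds in the imaginary mode, C9-N2 makes up 67%.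

How far have the bonds come by this point? We need a convention before we write anything down: by bond order is meant the Wiberg bond order in the IAO basis, by charge the IAO charge, at B3LYP-D3(BJ)/def2-SVP. In the calculation, C9-N4 has made 39% of its change in bond order at the transition state, and C9-N2 has made 45% of its change in bond order. We can note as well that on average the two forming and breaking bonds stand at 42% of their change in bond order, with a synchronicity of 0.92 at the transition state. As for the course of the path, along the path the bonds change in one stage. That brings us to where the saddle point lies between the two ends: the blind forecast that the transition state would be early does not hold: the saddle point is central.

The charges are worth a line on the board too. N2 begins as N2 with a charge of 0.13 e at the reactant end of the path and becomes N2 with a charge of -0.12 e at the transition state. Its neighbour begins as N4 with a charge of -0.40 e at the reactant end of the path and becomes N4 with a charge of -0.31 e at the transition state.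

What remains is the energy, and here again we fix our terms once: unless something else is named, an energy here is an electronic energy at ωB97M-V/def2-TZVP on geometries from B3LYP-D3(BJ)/def2-SVP in the gas phase, and a barrier is counted from the minimum at the reactant end of the path. From one end of the path to the other the calculation returns a -28.7 kcal/mol reaction energy in electronic energy between the minima at the two ends of the path at ωB97M-V/def2-TZVP//B3LYP-D3(BJ)/def2-SVP in the gas phase. For the height of the climb we have three functionals on one set of geometries, and we take them one by one. The geometry level itself gives a barrier in electronic energy above the minimum at the reactant end of the path at B3LYP-D3(BJ)/def2-SVP in the gas phase that comes to 60.8 kcal/mol. A second functional gives a barrier in electronic energy above the minimum at the reactant end of the path at M06-2X/def2-TZVP//B3LYP-D3(BJ)/def2-SVP in the gas phase that comes to 60.4 kcal/mol. The one we keep as our reference yields a barrier in electronic energy above the minimum at the reactant end of the path at ωB97M-V/def2-TZVP//B3LYP-D3(BJ)/def2-SVP in the gas phase that comes to 58.6 kcal/mol. Regarding that height, the blind forecast of 29.0 kcal/mol for the barrier in electronic energy above the minimum at the reactant end of the path at ωB97M-V/def2-TZVP//B3LYP-D3(BJ)/def2-SVP in the gas phase was 29.6 kcal/mol too low.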